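Question: for the fragmentation `N[CH2:2][CH2:3][NH:5][C:8](O)=[CH2:4]>>[H]/[N:5]=[C:8](\O)[CH3:4].N[CH:2]=[CH2:3]`, say from the structures which bonds change, and then follow the computed path to where the transition state lies and how high the barrier is.

The reactant `N[CH2:2][CH2:3][NH:5][C:8](O)=[CH2:4]` is an open chain. C8 carries a hydroxyl group, the terminal methylene C4 through a double bond, and the nitrogen N5. N5 is joined to the methylene C3, and C3 to C2, which bears an amino group and the hydrogen H2. The products are `[H]/[N:5]=[C:8](\O)[CH3:4]` and `N[CH:2]=[CH2:3]`. One bond forms, C4-H2. Two bonds break, H2-C2 and N5-C3. As drawn, C2-C3 rises to a double bond, C8-N5 rises to a double bond, and C4-C8 drops to a single bond. The reacting atoms C4, H2, C2, C3, N5 and C8 form a ring of six atoms at the transition state.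

The forecaster reasoned that the electrons would move round this ring in a single pass, so it expected one stage and no intermediate. The forecaster thought that the hydroxyl group and N5 push density onto C4, so that C4 should accept the migrating hydrogen readily. It reasoned that the hydrogen transfer organises the ring, and it expected the new bond to C4 to change while the bond from N5 to C3 was still only stretched. The forecaster expected the saddle point to sit midway between the two ends. On the height, the forecaster argued that a strong bond from carbon to hydrogen must be given up and six atoms aligned, but it expected the amino group on C2 and the groups on C8 to ease the cost.

Now the calculation. For everything below, the level is B3LYP-D3(BJ)/def2-SVP in the gas phase and the energies are given in electronic energy, unless something else is named; a barrier is counted from the minimum at the reactant end of the path; bond orders are Wiberg bond orders in the IAO basis.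

The place to look is the top of the climb, where H2 stands between C2 and C4 and the link from N5 to C3 is stretched: at 52% of the stretch of the path in which the bonds change the electronic energy at B3LYP-D3(BJ)/def2-SVP in the gas phase is 49.7 kcal/mol above the minimum at the reactant end of the path, with C4-H2 at 1.51 Å (bond order 0.35), H2-C2 at 1.30 Å (0.55), N5-C3 at 2.02 Å (0.50). As for the saddle point itself, the transition state lies at 53% of the stretch of the path in which the bonds change. The blind forecast that the transition state would be central holds: judged by how far the bond changes have come, the transition state is central.

How do the three bonds stand relative to each other? For the two bonds to the hydrogen, H2-C2 and C4-H2 are about equally far along at the transition state. On the sequence along the path, the blind forecast that C4-H2 would change before N5-C3 along the path has the numbers leaning against it: at the top of the climb they put N5-C3 ahead, though not by enough on every measure for a firm call.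

What remains is the product end, where H2 belongs to the methyl group on C8 and the two fragments are separating: at 98% of the stretch of the path in which the bonds change the electronic energy at B3LYP-D3(BJ)/def2-SVP in the gas phase is 21.1 kcal/mol above the minimum at the reactant end of the path, with C4-H2 at 1.10 Å (bond order 0.89), H2-C2 at 2.01 Å (0.04), N5-C3 at 2.33 Å (0.07). Regarding the profile between the two ends, the blind forecast that the path would run in one stage holds: the path runs in one stage.

Last comes the height. The path's own top amounts to a 49.9 kcal/mol barrier in electronic energy above the minimum at the reactant end of the path at B3LYP-D3(BJ)/def2-SVP in the gas phase. A single-point energy on the same geometries yields a 55.3 kcal/mol barrier in electronic energy above the minimum at the reactant end of the path at ωB97M-V/def2-TZVP//B3LYP-D3(BJ)/def2-SVP in the gas phase. The blind forecast of 35.0 kcal/mol for the barrier in electronic energy above the minimum at the reactant end of the path at B3LYP-D3(BJ)/def2-SVP in the gas phase came out 14.9 kcal/mol too low.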